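What stands at the reactant end of the path, where no bond has started to change? The step as drawn, with labels on its reacting atoms, is `Oc1ccc([C:2]([S:8][CH2:7][CH:5]=[CH2:1])=[CH2:9])cc1>>Oc1ccc([C:2](=[S:8])[CH2:9][CH2:1][CH:5]=[CH2:7])cc1`. The molecule on the left is the sulfide `[CH2:1]=[CH:5][CH2:7][S:8][C:2](=[CH2:9])c1ccc(O)cc1`, and its sulfur, S8, carries two carbon groups.

The step drawn here, read from left to right, is a Claisen-type [3,3]-sigmatropic rearrangement of an allyl vinyl or allyl aryl ether, sulfide or amine.

Which atoms make up the allyl part? C7 is a methylene carbon bonded to S8. It is joined by a single bond to C5, an alkene carbon with one hydrogen, and C5 is joined by a double bond to C1, a terminal methylene carbon.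

Which atoms make up the vinyl part? C2 is bonded to S8 and joined by a double bond to C9, a second terminal methylene carbon.

What does the molecule bear at the reacting atoms beyond these two parts? C2 carries a benzene ring, attached through one ring carbon, and a hydroxy group stands para to that attachment on the ring. This hydroxyphenyl group is the one substituent on the reacting atoms. C1, C5, C7 and C9 carry hydrogen atoms alone besides their bonds within the reacting chain, and S8 has its two carbon neighbours, C2 and C7.

Which bonds form and which break? One new carbon-carbon bond forms, C9-C1, joining the two terminal methylene carbons. One bond breaks, S8-C7, the link between sulfur and the allyl part. The other four bonds change in order: C2-S8 rises to a double bond, C9-C2 drops to a single bond, C7-C5 rises to a double bond, and C5-C1 drops to a single bond.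

What molecule results? The product is the thioketone `[CH2:7]=[CH:5][CH2:1][CH2:9][C:2](=[S:8])c1ccc(O)cc1`. C2 still carries the hydroxyphenyl group, and S8 is now bound to C2 alone. A chain runs from C2 through C9 and C1 to C5, and it ends in C7, now a terminal methylene carbon.

What shape do the reacting atoms take on the way? At the saddle point, C9, C2, S8, C7, C5 and C1 form a ring of six atoms, in a chair.

At B3LYP-D3(BJ)/def2-SVP in the gas phase: electronic energies, counted from the minimum at the reactant end of the path; a bond's progress is the share made of its change in Wiberg bond order between the path's two ends. The step has a barrier of 18.8 kcal/mol and a reaction energy of -6.7 kcal/mol. At the saddle point C9-C1 measures 2.11 Å (bond order 0.44) and S8-C7 measures 2.28 Å (bond order 0.50).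

46%: so far, on the mean, the two forming and breaking bonds have come at the saddle point; over 2,117 steps of the class, computed alike, the median is 44%, and the middle eight tenths run from 37% to 54%: this step lies inside that span. Halved at the median of their reaction energies, -16.3 kcal/mol, these steps show a median of 41% at the saddle points of the more downhill half and of 46% in the other half: in this class the bonds have come less far at the saddle points of the more downhill steps; this step is of the less downhill half. Beside two other classes computed alike, from the most downhill on, each with its median reaction energy and the median of how far the bonds have come at its saddle points: a 1,3-dipolar cycloaddition of a sulfine (a thiocarbonyl oxide) to an alkyne, 405 steps: -57.5 kcal/mol, 30%; this step's class, 2,117 steps: -16.3 kcal/mol, 44%; a retro-Diels-Alder loss of an alkyne from a 7-oxanorbornadiene to a furan, 90 steps: +11.2 kcal/mol, 60%. A next step of this step's class has 10 points to allow for around the class's median: eight of ten or more of its steps keep within that; less far the more downhill that next step is. At the more reliable ωB97M-V/def2-TZVP the median reaction energy for the 1,3-dipolar cycloaddition of a sulfine to an alkyne would be about -50 kcal/mol in place of -57.5 kcal/mol.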